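Which bonds are new across this step, between which labelled atoms, and where does the step stand in its class? On the left stands `CC(C)C[C:9]([C:8](C)=[O:3])=[C:7]=[O:1]`, with an isobutyl group on C9 and a methyl group on C8, beside `C[C:6]#[CH:4]`, with a methyl group on C6 and a hydrogen on C4. On the right stands `CC(C)C[c:9]1[c:8](C)[o:3][c:6](C)[cH:4][c:7]1=[O:1]`. As drawn, from left to right, this step is a [4+2] cycloaddition of an alpha-oxoketene with an alkyne to a 4H-pyran-4-one. In the alpha-oxoketene, C9 joins the ketone carbon C8, which bears O3, to the ketene carbon C7, which bears O1. The alkyne holds C6 and C4 in its triple bond. The product is a six-membered ring of O3, C8, C9, C7, C4 and C6, with O1 as the carbonyl oxygen on C7. Two bonds are new: O3-C6 forms, which puts O3 between C8 and C6, and C7-C4 forms, which links the ketene carbon to the alkyne carbon bearing hydrogen. No pair of atoms bonded on the left is parted on the right. C8-C9 rises to a double bond, O3-C8 drops to a single bond, and C9-C7 drops to a single bond. C6-C4, triple on the left, is a double bond on the right. One set of geometries, optimised at B3LYP-D3(BJ)/def2-SVP, serves both levels; the energies are electronic, in the gas phase; by reaction energy is meant the difference between the separate, relaxed molecules of the two sides. This step's reaction energy reads -59.1 kcal/mol at B3LYP/def2-SVP and -64.9 kcal/mol at B3LYP-D3(BJ)/def2-SVP; that is a shift of -5.8 kcal/mol. Within the class, over 277 counted steps, the median shift is -6.0 kcal/mol, with eight of ten between -7.2 kcal/mol and -4.8 kcal/mol; this step is among those counted and lies inside that span. For a further step in this class, take 6.0 kcal/mol off the value at B3LYP/def2-SVP, and the result estimates that step's reaction energy at B3LYP-D3(BJ)/def2-SVP, give or take 1.2 kcal/mol (how far that span reaches from its median); that margin is on the change of level alone. For this step the rule yields -59.1 kcal/mol less 6.0 kcal/mol, that is -65.1 kcal/mol; the calculation at B3LYP-D3(BJ)/def2-SVP has -64.9 kcal/mol, a gap of 0.2 kcal/mol, inside the margin.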